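`F[C:7]F.CN(C)C(=O)[C:6](C)=[CH2:5]`

The bonds to make and break all lie among three labelled atoms, C5, C6 and C7: `F[C:7]F.CN(C)C(=O)[C:6](C)=[CH2:5]>>CN(C)C(=O)[C@@:6]1(C)[C:7](F)(F)[CH2:5]1`. As drawn, from left to right, this step is an addition of a singlet carbene to an alkene (cyclopropanation). Two molecules stand on the left. The carbene is a single carbon, C7, carrying two fluorines and nothing else: difluorocarbene. The alkene is an amide. Its C5 is a methylene end with two hydrogens, double-bonded to C6, and C6 bears a methyl group and the carbonyl carbon of a dimethylamide group. One molecule stands on the right, a three-membered carbon ring with the dimethylamide group on it. Two bonds form, C7-C5 and C7-C6. C5-C6 drops to a single bond, and no bond is lost outright. In the product C7 has four neighbours: two fluorines, C5 and C6. C6 also has four neighbours, all different: the methyl group, the carbonyl carbon, C5 and C7. The product is drawn as one mirror-image form at that centre. A reaction energy is the difference between the separate, relaxed molecules of the two sides; the comparison is of electronic energies in the gas phase; the geometries come from B3LYP-D3(BJ)/def2-SVP and stay the same at both levels. At B3LYP-D3(BJ)/def2-SVP this step's reaction energy is -57.1 kcal/mol; at ωB97M-V/def2-TZVP it is -51.9 kcal/mol; the shift is +5.2 kcal/mol. For this class (153 counted steps), the same change of level shifts the reaction energy by +5.1 kcal/mol in the median, by +3.3 kcal/mol to +5.7 kcal/mol in eight of ten; this step is among those counted and lies inside that span. Given a further step of the class, add 5.1 kcal/mol to the value at B3LYP-D3(BJ)/def2-SVP, and the result estimates that step's reaction energy at ωB97M-V/def2-TZVP; 1.8 kcal/mol is the margin (how far that span reaches from its median); it is the shift's spread that the margin measures: how near either level comes to the true value is another matter. Worked on this step, -57.1 kcal/mol plus 5.1 kcal/mol makes -52.0 kcal/mol; the value computed at ωB97M-V/def2-TZVP is -51.9 kcal/mol; the two values lie 0.1 kcal/mol apart, inside the margin; taken over unchanged, the value at B3LYP-D3(BJ)/def2-SVP would lie 5.2 kcal/mol from the one at ωB97M-V/def2-TZVP.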